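What can be read off the drawings before any number is asked for? One molecule is `C[C:5](C)=[N+:6]=[N-:4]`: its carbon end C5 carries two methyl groups and is bonded to N6, and N6 is bonded to the terminal nitrogen N4. The other is `O=[N+]([O-])c1cccc(C[C:9]#[CH:7])c1`: in its triple bond, C7 carries a hydrogen, and C9 carries a methylene group that leads to a benzene ring with a nitro group on it. The ends C5 and N4 have to meet C7 and C9, and what has to be known is how many pairings exist. There are two. One is `C[C:5](C)=[N+:6]=[N-:4].O=[N+]([O-])c1cccc(C[C:9]#[CH:7])c1>>C[C:5]1(C)[N:6]=[N:4][C:9](Cc2cccc([N+](=O)[O-])c2)=[CH:7]1`, where C5-C7 and N4-C9 are the new bonds and the substituted carbon ends up at nitrogen. The other is `C[C:5](C)=[N+:6]=[N-:4].O=[N+]([O-])c1cccc(C[C:9]#[CH:7])c1>>C[C:5]1(C)[N:6]=[N:4][CH:7]=[C:9]1Cc1cccc([N+](=O)[O-])c1`, where C5-C9 and N4-C7 are the new bonds and the substituted carbon ends up at carbon. Each pairing closes a five-membered ring, and in each C5-N6 drops to a single bond and C7-C9 drops to a double bond.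

What should the structures alone lead one to expect? The forecaster reasoned that the arm on C9 would behave as an alkyl substituent. It reasoned that the carbon end C5 would seek the terminal carbon C7 on electronic grounds. The forecaster expected that the other pairing would press the two methyl groups against the benzylic arm. It argued that both effects would push the same way. The forecaster expected that the path with the substituted carbon at nitrogen would have the lower barrier. It thought that the flexible arm and the weak electronic bias would limit the gap.

The setting, unless another is named: electronic energy, ωB97M-V/def2-TZVP//B3LYP-D3(BJ)/def2-SVP, the gas phase, with a barrier measured from the separated molecules. The blind forecast that the substituted carbon at nitrogen path would have the lower barrier holds: the barrier in electronic energy above the separated molecules at ωB97M-V/def2-TZVP//B3LYP-D3(BJ)/def2-SVP in the gas phase on the substituted carbon at nitrogen path, 10.4 kcal/mol, is lower than that on the substituted carbon at carbon path, 12.7 kcal/mol. The blind forecast of 3.0 kcal/mol for the gap by which the substituted carbon at nitrogen path would lie below the other, both barriers taken in electronic energy above the separated molecules at ωB97M-V/def2-TZVP//B3LYP-D3(BJ)/def2-SVP in the gas phase, came out 0.7 kcal/mol too large, which counts as a hit.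

Those are two heights, and a sceptic wants to see the structures that stand at the top of them. In each path the reacting atoms form a ring of five atoms at the transition state. The calculation has lengths of 2.22 Å for C5-C7 and 2.38 Å for N4-C9 at the transition state of the substituted carbon at nitrogen path. For the rival pairing, the optimised structure has lengths of 2.32 Å for C5-C9 and 2.27 Å for N4-C7 at the transition state of the substituted carbon at carbon path.

With both saddle points described, the comparison of the two barriers can be stated plainly. The substituted carbon at nitrogen path is favoured over the substituted carbon at carbon path, of the paths computed, and the barrier in electronic energy above the separated molecules at ωB97M-V/def2-TZVP//B3LYP-D3(BJ)/def2-SVP in the gas phase of the substituted carbon at carbon path lies 2.3 kcal/mol above that of the substituted carbon at nitrogen path.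

What sets the two transition states apart? A length leaves open how far each bond has come, and that question needs bond orders. The bond orders are of Wiberg's kind, in the IAO basis, at B3LYP-D3(BJ)/def2-SVP. The mean share of their change in bond order that the two forming bonds have made at the transition state of the substituted carbon at nitrogen path, 25%, and that at the transition state of the substituted carbon at carbon path, 26%, are about the same, and the transition state is early in both paths.

Is the change shared evenly between the two forming bonds? The synchronicity at the transition state of the substituted carbon at nitrogen path, 0.83, is smaller than that at the transition state of the substituted carbon at carbon path, 0.93.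

And what of the far end of each path, the relaxed products? The reaction energy in electronic energy between the separate, relaxed molecules of the two sides at ωB97M-V/def2-TZVP//B3LYP-D3(BJ)/def2-SVP in the gas phase on the substituted carbon at nitrogen path, -61.3 kcal/mol, and that on the substituted carbon at carbon path, -60.5 kcal/mol, are about the same.

One more thing has to be asked: what do the two barriers look like with the method that supplied the geometries? The barrier in electronic energy above the separated molecules at B3LYP-D3(BJ)/def2-SVP in the gas phase on the substituted carbon at carbon path, 9.4 kcal/mol, is higher than that on the substituted carbon at nitrogen path, 6.9 kcal/mol.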